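In `C/[N:6]=[C:4](\C)[O:8][C:5](=O)C1CCC1>>C[N:6]([C:4](C)=[O:8])[C:5](=O)C1CCC1` the bond N6-C5 forms. The bond O8-C5 breaks in the same step. The step drawn here, read from left to right, is a Mumm rearrangement.

Start with the reactant and its four reacting atoms, which run as a chain: N6, C4, O8, C5. C4 is the hub of that chain. It bears a methyl group, a double bond to N6 and a single bond to O8. N6 bears one methyl group besides that double bond and has no other substituent. O8 is the bridge between C4 and C5, with one single bond to each. C5 is a carbonyl carbon: its own oxygen, which carries no label, is double-bonded to it, and its remaining partner is a carbon of a cyclobutane ring, a four-membered ring of carbons with C5 as its one substituent. As drawn, nothing in the molecule is charged, and none of the four atoms bears a hydrogen.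

N6 and C5 are the two ends of the chain, with C4 and O8 between them, and the new bond N6-C5 joins those ends. C5 leaves O8 in the same step. Two bonds change order: C4-O8 rises to a double bond, and C4-N6 drops to a single bond. Reactant and product are isomers. What is new in the product is a nitrogen with three carbons on it, the methyl group, C4 and C5, and two carbonyl groups on that one nitrogen, which makes it an imide.

Both barriers are electronic energies in the gas phase, counted from the reactant at its lowest located minimum, on geometries from B3LYP-D3(BJ)/def2-SVP. This step's barrier reads 18.4 kcal/mol at B3LYP/def2-SVP and 17.6 kcal/mol at B3LYP-D3(BJ)/def2-SVP, a move by -0.8 kcal/mol. Of its class 110 steps are computed alike: for them that move has a median of -1.0 kcal/mol, and eight of ten lie between -2.0 kcal/mol and +0.3 kcal/mol: this step lies inside that span. Add the class's median to a barrier at B3LYP/def2-SVP: in eight of ten or more of these steps the sum lay within 1.3 kcal/mol of the barrier at B3LYP-D3(BJ)/def2-SVP; on a next step of the class allow for as much. On this step itself 18.4 kcal/mol with the median added gives 17.4 kcal/mol, 0.2 kcal/mol from the 17.6 kcal/mol at B3LYP-D3(BJ)/def2-SVP: within that allowance; without the median added the miss is 0.8 kcal/mol; this step is itself among the 110 steps counted.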